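What sits on the reacting atoms? The drawing settles that: `c1cc[n:3]cc1.O=[N+]([O-])c1ccc([CH2:7][Cl:2])cc1>>O=[N+]([O-])c1ccc([CH2:7][n+:3]2ccccc2)cc1.[Cl-:2]`. C7 is a methylene carbon. It carries Cl2 and is joined to a benzene ring, and that ring bears a nitro group para to C7. N3 is the nitrogen of a six-membered aromatic ring that carries no substituent. Two bonds must change: N3-C7 forms and C7-Cl2 breaks. The left side is neutral, while the right side has a cation with its positive formal charge on N3, beside a chloride anion.

The step drawn here, read from left to right, is a Menshutkin-type alkylation of an azine at nitrogen by an alkyl halide.

What should the structures alone lead one to expect? The forecaster reasoned that charge separates as the step proceeds. It thought the polar medium should favour both the transition state and the ions. The forecaster reasoned that the ring next to C7 should help carry a partial positive charge there. It thought the nitro group would have only a modest effect on the barrier. The forecaster judged pyridine a moderate nucleophile, so it expected a typical barrier and not a low one. The forecaster reasoned that the new bond would be strong and the chloride well solvated. It also thought that making two ions from neutral molecules would cost something, so it expected a downhill step of mild size.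

Before any of that can be tested, one has to ask what exactly is being counted. Unless something else is named, an energy here is an electronic energy at ωB97M-V/def2-TZVP on geometries from B3LYP-D3(BJ)/ma-def2-SVP (with p functions on hydrogen) in a conductor-like polarizable continuum model of acetonitrile, and a barrier is counted from the separated molecules; the geometries were optimised in that medium too.

So how high is the saddle point? The calculation arrives at a barrier in electronic energy above the separated molecules at ωB97M-V/def2-TZVP//B3LYP-D3(BJ)/ma-def2-SVP (with p functions on hydrogen) in a conductor-like polarizable continuum model of acetonitrile that comes to 16.1 kcal/mol. The blind forecast of 22.0 kcal/mol for the barrier in electronic energy above the separated molecules at ωB97M-V/def2-TZVP//B3LYP-D3(BJ)/ma-def2-SVP (with p functions on hydrogen) in a conductor-like polarizable continuum model of acetonitrile came out 5.9 kcal/mol too high.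

Is a bare electronic energy the right quantity, though? With zero-point energy included, the computed climb is a barrier in electronic energy with zero-point energy above the separated molecules at ωB97M-V/def2-TZVP//B3LYP-D3(BJ)/ma-def2-SVP (with p functions on hydrogen) in a conductor-like polarizable continuum model of acetonitrile that comes to 16.2 kcal/mol. The next question concerns enthalpy, and here the saddle point stands at a barrier in enthalpy above the separated molecules at ωB97M-V/def2-TZVP//B3LYP-D3(BJ)/ma-def2-SVP (with p functions on hydrogen) in a conductor-like polarizable continuum model of acetonitrile that comes to 16.6 kcal/mol.

And free energy? The calculation reaches a barrier in free energy (harmonic, 1 atm) above the separated molecules at ωB97M-V/def2-TZVP//B3LYP-D3(BJ)/ma-def2-SVP (with p functions on hydrogen) in a conductor-like polarizable continuum model of acetonitrile that comes to 26.3 kcal/mol. Seen as a shift, going from electronic energy to free energy (harmonic, 1 atm) at B3LYP-D3(BJ)/ma-def2-SVP (with p functions on hydrogen) in a conductor-like polarizable continuum model of acetonitrile raises the barrier, counted from the separated molecules, by 10.2 kcal/mol. What happens once the low modes are handled differently? That treatment yields a barrier in free energy (low modes after Grimme, 1 atm) above the separated molecules at ωB97M-V/def2-TZVP//B3LYP-D3(BJ)/ma-def2-SVP (with p functions on hydrogen) in a conductor-like polarizable continuum model of acetonitrile that comes to 28.0 kcal/mol.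

One choice remains to be examined. A standard state is the agreed concentration, or pressure, to which the free energy of each dissolved species is referred. On the molar reference, the harmonic treatment arrives at a barrier in free energy (harmonic, 1 M) above the separated molecules at ωB97M-V/def2-TZVP//B3LYP-D3(BJ)/ma-def2-SVP (with p functions on hydrogen) in a conductor-like polarizable continuum model of acetonitrile that comes to 24.4 kcal/mol. The low-mode treatment on that reference yields a barrier in free energy (low modes after Grimme, 1 M) above the separated molecules at ωB97M-V/def2-TZVP//B3LYP-D3(BJ)/ma-def2-SVP (with p functions on hydrogen) in a conductor-like polarizable continuum model of acetonitrile that comes to 26.2 kcal/mol.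

Where does the step lead? The geometry level shows a -19.8 kcal/mol reaction energy in electronic energy between the minima at the two ends of the path at B3LYP-D3(BJ)/ma-def2-SVP (with p functions on hydrogen) in a conductor-like polarizable continuum model of acetonitrile. The calculation also finds a -13.2 kcal/mol reaction energy in electronic energy between the minima at the two ends of the path at ωB97M-V/def2-TZVP//B3LYP-D3(BJ)/ma-def2-SVP (with p functions on hydrogen) in a conductor-like polarizable continuum model of acetonitrile. The separated species show a -10.3 kcal/mol reaction energy in electronic energy between the separate, relaxed molecules of the two sides at ωB97M-V/def2-TZVP//B3LYP-D3(BJ)/ma-def2-SVP (with p functions on hydrogen) in a conductor-like polarizable continuum model of acetonitrile. The blind forecast of -5.0 kcal/mol for the reaction energy in electronic energy between the separate, relaxed molecules of the two sides at ωB97M-V/def2-TZVP//B3LYP-D3(BJ)/ma-def2-SVP (with p functions on hydrogen) in a conductor-like polarizable continuum model of acetonitrile came out 5.3 kcal/mol too high.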